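`C[C:1]1=[CH:5][S:2][C@H:7]1C(=O)C(F)(F)F`

What does exchanging the isopropoxy group on C7 for a trifluoroacetyl group do to the ring opening of a four-membered sulfur ring?

Both reactions start from the same ring of C1, C5, S2 and C7, with a double bond between C1 and C5, a methyl group on C1 and a hydrogen on C7. The trifluoroacetyl member is drawn as `C[C:1]1=[CH:5][S:2][C@H:7]1C(=O)C(F)(F)F>>C/[C:1]([CH:5]=[S:2])=[CH:7]\C(=O)C(F)(F)F`, and the isopropoxy member as `CC(C)O[C@@H:7]1[C:1](C)=[CH:5][S:2]1>>CC(C)O/[CH:7]=[C:1](\C)[CH:5]=[S:2]`. In both, S2-C7 breaks, S2-C5 and C1-C7 each rise to a double bond, and C5-C1 drops to a single bond. The ring becomes an open chain with a carbon-sulfur double bond at one end.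

The one change sits directly on C7, an end of the breaking bond. In the isopropoxy member an oxygen is attached to C7; in the trifluoroacetyl member a carbonyl carbon carrying a trifluoromethyl group is attached there. Three questions are open. What happens to the barrier? How far has the breaking bond come at each transition state? Where does each step end?

Unless something else is named, barriers are counted from the reactant at its lowest located minimum and given in electronic energy, in the gas phase, at ωB97M-V/def2-TZVP//B3LYP-D3(BJ)/def2-SVP. Turning to the barrier, from the isopropoxy member to the trifluoroacetyl member the barrier in electronic energy above the reactant at its lowest located minimum at ωB97M-V/def2-TZVP//B3LYP-D3(BJ)/def2-SVP in the gas phase goes up by 17.2 kcal/mol, from 14.4 kcal/mol to 31.6 kcal/mol.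

Now the two transition states. The trifluoroacetyl member passes through an s-cis transition state, with the oxygen of its carbonyl group on the same side of that group's bond to C7 as the forming double bond C1-C7. Bond orders are Wiberg bond orders in the IAO basis, at B3LYP-D3(BJ)/def2-SVP. The bond that carries the changed group is S2-C7, and the question for both members is how far it has gone. On this point, the share of its change in bond order that S2-C7 has made at the transition state of the isopropoxy member, 52%, is larger than that at the transition state of the trifluoroacetyl member, 46%. Placed along the path as a whole, the transition state is central in both members.

Where do the two steps end, once the open chains have formed? For the end points, the reaction energy in electronic energy between the reactant and the product, each at its lowest located minimum at ωB97M-V/def2-TZVP//B3LYP-D3(BJ)/def2-SVP in the gas phase for the isopropoxy member, -9.6 kcal/mol, is lower than that for the trifluoroacetyl member, -2.9 kcal/mol.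

Last comes the pair of barriers at the level of the geometries: the barrier in electronic energy above the reactant at its lowest located minimum at B3LYP-D3(BJ)/def2-SVP in the gas phase for the trifluoroacetyl member, 24.2 kcal/mol, is higher than that for the isopropoxy member, 8.8 kcal/mol.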